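The forecaster reasoned from the drawing alone that polarity would fix which end meets which: `O=[N+]([O-])c1cccc([C:3]#[N+:6][O-:5])c1.O=C[C:7](Cl)=[CH2:8]>>O=C[C@@:7]1(Cl)[O:5][N:6]=[C:3](c2cccc([N+](=O)[O-])c2)[CH2:8]1`.

As drawn, from left to right, this step is a 1,3-dipolar cycloaddition of a nitrile oxide to an alkene.

Partner A is `O=[N+]([O-])c1cccc([C:3]#[N+:6][O-:5])c1`, which bears C3, O5 and N6, and partner B is `[CH2:8]=[C:7](Cl)C=O`, which bears C7 and C8.

Let us stay with the drawing for a moment and leave every number aside. In partner A, C3 carries the aryl ring, and the nitro group stands meta to it on that ring. C3 is triply bonded to N6, N6 bears the formal positive charge, and O5 bears the formal negative one. In partner B, C7 carries the chlorine and the aldehyde group, while C8 is the methylene end of the double bond. The bonds to form are C3-C8 and O5-C7. C3-N6 drops to a double bond, and C8-C7 drops to a single bond. The product ring holds five atoms: C3, N6, O5, C7 and C8.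

Now back to the forecaster and its line of thought. The forecaster reasoned that the aldehyde group and the chlorine would pull density away from C7. It argued that C8 would then be the site for a nucleophilic end to attack. The forecaster mistook the carbon end of the nitrile oxide for the more nucleophilic end, which is in fact the oxygen. From that premise it reasoned that C3 would reach for C8, while O5 would close onto C7. It expected the carbon-carbon bond to be more advanced than the carbon-oxygen bond at the transition state. The forecaster reasoned that a strongly exothermic step with a strong donor-acceptor match should pass through an early transition state, and it expected the forming bonds to be still long there. The forecaster expected the barrier to be raised somewhat by the entropic cost of locking both partners in place. The nitro group on the dipole should raise it a little further.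

With all of that on the board, we turn to the calculation and walk through the saddle point. The reacting atoms form a ring of five atoms there, and this is the s-cis path: the oxygen of the aldehyde group lies on the same side of its bond to C7 as the double bond C8-C7.

We look at the contact between the two carbons, where the optimised structure has a C3-C8 distance of 2.15 Å at the transition state. The forecast of 2.18 Å for C3-C8 was 0.03 Å too long, which counts as a hit. Across the ring, on the oxygen side, we find an O5-C7 distance of 2.50 Å. The forecast of 2.52 Å for O5-C7 was 0.02 Å too long, which counts as a hit. For scale, the product has a C3-C8 distance of 1.51 Å at the product end of the path and an O5-C7 distance of 1.41 Å.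

Distances alone leave us wanting a second measure, so we add one: by bond order is meant the Wiberg bond order in the IAO basis, by charge the IAO charge, at B3LYP-D3(BJ)/def2-SVP. The bond order of O5-C7 at the transition state, 0.14, is smaller than that of C3-C8, 0.33. For the two new bonds, C3-C8 has covered 33% of the way to its product bond order at the transition state, and O5-C7 has covered 15% of the way to its product bond order. On average the two forming bonds stand at 24% of their change in bond order, alongside a synchronicity of 0.62 at the transition state. The blind forecast that the transition state would be early holds: the saddle point is early.

Of the bonds already present, the saddle point shows a bond order of 2.04 for C3-N6 at the transition state, a bond order of 1.57 for C8-C7 and a bond order of 1.46 for N6-O5. As for the sequence, along the path C3-C8 changes before O5-C7, and along the path the bonds change in one stage. Between the partners, partner A has given up 0.03 e of charge at the transition state, and partner B has taken up 0.03 e of charge at the transition state.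

That leaves the energies, and we need to agree on the terms: what follows is free energy (low modes after Grimme, 1 M) at ωB97M-V/def2-TZVP on geometries from B3LYP-D3(BJ)/def2-SVP in the gas phase, with each barrier counted from the complex of the two partners, wherever nothing else is named. Over the whole step, the calculation arrives at a -42.4 kcal/mol reaction energy between the minima at the two ends of the path, in free energy (low modes after Grimme, 1 M) at ωB97M-V/def2-TZVP//B3LYP-D3(BJ)/def2-SVP in the gas phase.

And the surroundings? Going from the gas phase to the SMD (solvation model based on density) continuum model of acetonitrile at B3LYP-D3(BJ)/def2-SVP, in electronic energy, moves the barrier, counted from the separated molecules, by 0.1 kcal/mol: the two values count as about the same. Next to that, going from the gas phase to the SMD (solvation model based on density) continuum model of toluene at B3LYP-D3(BJ)/def2-SVP, in electronic energy, moves the barrier, counted from the separated molecules, by 0.6 kcal/mol: the two values count as about the same.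

Now the height of the pass itself. Keeping the structures of the saddle point and of the minima on both sides as B3LYP-D3(BJ)/def2-SVP gave them, the barrier in free energy (low modes after Grimme, 1 M) above the complex of the two partners in the gas phase is 14.3 kcal/mol at B3LYP-D3(BJ)/def2-SVP, 18.0 kcal/mol at M06-2X/6-311+G(d,p), 12.9 kcal/mol at PBE0-D3(BJ)/def2-TZVP, 17.3 kcal/mol at ωB97X-D/def2-SVP and 16.6 kcal/mol at ωB97M-V/def2-TZVP. The blind forecast of 18.5 kcal/mol for the barrier in free energy (low modes after Grimme, 1 M) above the complex of the two partners at ωB97M-V/def2-TZVP//B3LYP-D3(BJ)/def2-SVP in the gas phase was 1.9 kcal/mol too high, which counts as a hit.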